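As drawn, the reactant `O=[C:5](CO[CH:3]=[O:9])[NH2:4]` is an open chain. At one end stands a primary amide: the carbonyl carbon C5 bears the amino nitrogen N4 and its own carbonyl oxygen. A methylene group and an ether oxygen link C5 to a formyl group, in which C3 carries one hydrogen and the doubly bonded oxygen O9. The product `O=[C:5]1CO[C@@H:3]([NH2:4])[O:9]1` is a ring of five atoms that holds C5, the methylene carbon, the ether oxygen, C3 and O9; the amino group now sits on C3, and C5 keeps its exocyclic carbonyl oxygen. Reading one drawing against the other, N4-C3 forms, C5-O9 forms, N4-C5 breaks, and C3-O9 drops to a single bond. The four reacting atoms N4, C3, O9 and C5 make up a ring of four atoms at the transition state.

What would one expect from these drawings alone? The forecaster mistook N4 for the only real nucleophile in the molecule, though a neutral amide is more nucleophilic at its oxygen, and reasoned that C3 was the most electrophilic site. It therefore expected the nitrogen to add to C3 at the outset, and it expected N4-C5 to be cut as the closing event. The forecaster pictured the closure of O9 onto C5 and the cleavage of the amide bond as bunched in a second phase, so that a single saddle point would be crossed by a path in two stages. The barrier was expected to be large, since the forecaster argued that the amide nitrogen would have to give up its delocalization and that no proton relay would help a charge-separated arrangement along. The transition state was expected to lie midway.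

The conventions come next. For the energies, the level is B3LYP-D3(BJ)/def2-SVP in the gas phase and the energies are given in electronic energy, unless something else is named; a barrier is counted from the minimum at the reactant end of the path. For the bonds, by bond order is meant the Wiberg bond order in the IAO basis, by charge the IAO charge.

Following the path from the reactant end, the place to look is the middle of the bond-changing stretch, where all three forming or breaking bonds of the four-membered ring can be read side by side: 50% into the stretch of the path in which the bonds change, the electronic energy at B3LYP-D3(BJ)/def2-SVP in the gas phase stands at 56.0 kcal/mol above the minimum at the reactant end of the path; N4-C3 is 1.57 Å long (bond order 0.78), C5-O9 is 2.01 Å long (0.30), N4-C5 is 1.72 Å long (0.62). Where does the saddle point stand relative to this point? According to the calculation, the transition state comes at 53% of the stretch of the path in which the bonds change. On its position, the blind forecast that the transition state would be central holds: judged by how far the bond changes have come, the transition state is central.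

The height of the climb is the next question. The calculation gives a barrier of 56.1 kcal/mol in electronic energy above the minimum at the reactant end of the path at B3LYP-D3(BJ)/def2-SVP in the gas phase. Single-point energies on the same geometries give a barrier of 53.2 kcal/mol in electronic energy above the minimum at the reactant end of the path at ωB97M-V/def2-TZVP//B3LYP-D3(BJ)/def2-SVP in the gas phase. Against the path's own value, the blind forecast of 46.0 kcal/mol for the barrier in electronic energy above the minimum at the reactant end of the path at B3LYP-D3(BJ)/def2-SVP in the gas phase came out 10.1 kcal/mol too low.

Do the bonds change as one, or in sequence? For the two new bonds, along the path N4-C3 changes before C5-O9. For the amide bond and the ring-closing bond, along the path N4-C5 changes before C5-O9. The forecast that N4-C5 would be cut as the closing event therefore does not hold. On the remaining pair, the blind forecast that N4-C3 would change before N4-C5 along the path has the numbers leaning its way: at the middle of the stretch they put N4-C3 ahead, though not by enough on every measure for a firm call. As to the overall form of the path, the forecast that the path would run in two stages does not hold: the path has a single stage.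

What remains is the product end, where the lactone bond from O9 to C5 and the departing nitrogen are the things to inspect: 98% into the stretch of the path in which the bonds change, the electronic energy at B3LYP-D3(BJ)/def2-SVP in the gas phase stands at 27.7 kcal/mol above the minimum at the reactant end of the path; N4-C3 is 1.44 Å long (bond order 1.01), C5-O9 is 1.41 Å long (0.93), N4-C5 is 2.35 Å long (0.06).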